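The forecaster in this case had the structures, the bonds that change, the level, the medium and the boat arrangement in front of it. It had no number from the calculation: no energy, no length and no bond order.

The step as drawn is `CS[C:9]([O:8][CH2:2][C:6](C=O)=[CH2:3])=[S:4]>>CS[C:9](=[O:8])[S:4][CH2:3][C:6](C=O)=[CH2:2]`. The step drawn here, read from left to right, is a concerted [3,3] rearrangement of an O-allylic thiono compound to the S-allylic thiolo compound.

The drawing alone settles a good deal. In the reactant, O8 is bonded to C9 and to the methylene carbon C2, and C9 also carries a methylthio group and a double-bonded S4. C2 is joined to C6, and C6 bears a formyl group and is double-bonded to the methylene carbon C3. S4-C3 forms and O8-C2 breaks. C9-O8 rises to a double bond and S4-C9 drops to a single bond. C2-C6 rises to a double bond and C6-C3 drops to a single bond. In the product, the allyl unit is attached to S4 through C3, and C9 carries a double-bonded O8 and both sulfur atoms.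

From these structures the forecaster reasoned toward a barrier, a position for the transition state and two lengths. It reasoned that the step would exchange a carbon-sulfur double bond for a much stronger carbon-oxygen double bond. The forecaster concluded that the step would be strongly downhill, and it concluded that the transition state should sit on the reactant side. The forecaster expected an early transition state. The forecaster reasoned that a boat would hold the two ends of the six-atom array farther apart than a chair would. It expected a longer forming bond and a looser and less stabilized transition state. It judged that the barrier should lie above a chair value for this kind of rearrangement. The breaking O8-C2 bond should be stretched beyond its normal single-bond value, and the forming S4-C3 bond should close in from a long van der Waals separation.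

The calculation now takes over. Unless something else is named, an energy here is a free energy (harmonic, 1 atm) at ωB97M-V/def2-TZVP on geometries from B3LYP-D3(BJ)/def2-SVP in the gas phase, and a barrier is counted from the minimum at the reactant end of the path. The path has a single stage. For the whole step the calculation arrives at a reaction energy of -15.3 kcal/mol in free energy (harmonic, 1 atm) between the minima at the two ends of the path at ωB97M-V/def2-TZVP//B3LYP-D3(BJ)/def2-SVP in the gas phase. It also reports that going from the gas phase to the SMD (solvation model based on density) continuum model of acetonitrile at B3LYP-D3(BJ)/def2-SVP, in electronic energy, moves the barrier, counted from the reactant at its lowest located minimum, by 0.4 kcal/mol, which counts as about the same. For the second medium, going from the gas phase to the SMD (solvation model based on density) continuum model of toluene at B3LYP-D3(BJ)/def2-SVP, in electronic energy, moves the barrier, counted from the reactant at its lowest located minimum, by 0.4 kcal/mol, which counts as about the same.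

How high is the saddle point itself? Over the methods compared, the barrier in free energy (harmonic, 1 atm) above the minimum at the reactant end of the path in the gas phase, always with the saddle point and the minima on both sides as optimised at B3LYP-D3(BJ)/def2-SVP, comes to 20.0 kcal/mol at B3LYP-D3(BJ)/def2-SVP, 19.3 kcal/mol at B3LYP-D3(BJ)/def2-TZVP, 25.3 kcal/mol at M06-2X/def2-TZVP, 20.9 kcal/mol at PBE0-D3(BJ)/def2-SVP and 24.5 kcal/mol at ωB97M-V/def2-TZVP. The blind forecast of 31.0 kcal/mol for the barrier in free energy (harmonic, 1 atm) above the minimum at the reactant end of the path at ωB97M-V/def2-TZVP//B3LYP-D3(BJ)/def2-SVP in the gas phase lies 6.5 kcal/mol over the calculated value.

The geometry comes next. At the saddle point the reacting atoms form a ring of six atoms, boat in shape. For the breaking bond the calculation begins with O8-C2 measuring 1.44 Å at the reactant end of the path and goes on to O8-C2 measuring 1.79 Å at the transition state. The forecast of 2.05 Å for O8-C2 is 0.26 Å longer than the calculated value. For the forming bond the reference is S4-C3 measuring 1.84 Å at the product end of the path, and next comes S4-C3 measuring 2.33 Å at the transition state. The forecast of 2.55 Å for S4-C3 is 0.22 Å longer than the calculated value.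

The bond orders are of Wiberg's kind, in the IAO basis and the charges are IAO charges, at B3LYP-D3(BJ)/def2-SVP. For the sulfur end the calculation has a charge of -0.20 e on S4 at the reactant end of the path and then a charge of -0.08 e on S4 at the transition state. For the oxygen end it has a charge of -0.29 e on O8 at the reactant end of the path and then a charge of -0.35 e on O8 at the transition state.

How far have the changing bonds come at the saddle point? The forming and breaking bonds show an S4-C3 bond order of 0.49 and an O8-C2 bond order of 0.50. On the C9 side the calculation has a C9-O8 bond order of 1.42 and an S4-C9 bond order of 1.31. On the C6 side the optimised structure has a C2-C6 bond order of 1.26 and a C6-C3 bond order of 1.37. Put as progress, S4-C3 stands at 50% of its change in bond order, and O8-C2 stands at 44% of its change in bond order. The two forming and breaking bonds have made 47% of their change in bond order on average. The computed path assigns the step a synchronicity of 0.94 at the transition state. The blind forecast that the transition state would be early does not hold: the transition state is central.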